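In `C[C:5]#[N+:7][CH-:8]/[C:4](C)=[N:9]/C1CC1>>C[c:5]1[n:7][cH:8][c:4](C)[n:9]1C1CC1`, a methyl group sits on C5, another methyl group sits on C4, and a cyclopropyl group sits on N9, while C8 carries one hydrogen. The step drawn here, read from left to right, is a ring closure of a C-imidoyl nitrile ylide to an imidazole. The left side is an open chain that runs C5, N7, C8, C4, N9. It carries two formal charges, plus on N7 and minus on C8, and is neutral overall. C5 and N7 are joined by a triple bond, and C4 and N9 by a double bond. The right side is a ring of five atoms, three carbons and two nitrogens, with no formal charges left. The two ends of the chain meet: C5-N9 forms, and that is the one new bond on the product side. No drawn bond is gone. C5-N7 is drawn double on the right. C4-N9 drops to a single bond. C8-C4 rises to a double bond. On the right, N9 has three neighbours, C5, C4 and the cyclopropyl group, and N7 has two, C5 and C8, with no group of its own. The geometries come from B3LYP-D3(BJ)/def2-SVP and stay the same at both levels; each reaction energy is taken between the reactant and the product, each at its lowest located minimum; all energies are electronic energies in the gas phase. This step's reaction energy is -58.2 kcal/mol at B3LYP-D3(BJ)/def2-SVP and -65.7 kcal/mol at ωB97M-V/def2-TZVP: the reaction energy shifts by -7.5 kcal/mol. Among the 43 steps counted for this class, the shift has its median at -6.6 kcal/mol; -7.4 kcal/mol to -6.0 kcal/mol holds eight of ten; this step, one of those counted, lies under that span. For a further step in this class, its reaction energy at B3LYP-D3(BJ)/def2-SVP less 6.6 kcal/mol stands for the one at ωB97M-V/def2-TZVP, allowing 0.8 kcal/mol, that span's farthest reach from its median; it is the shift's spread that the margin measures: how near either level comes to the true value is another matter. On this step: -58.2 kcal/mol less 6.6 kcal/mol gives -64.8 kcal/mol, where ωB97M-V/def2-TZVP gives -65.7 kcal/mol; 0.9 kcal/mol apart, outside the margin.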